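`COc1ccc([N:8]=[N+:6]=[N-:1])cc1.N#C[C:7](C#N)=[CH2:2]`

I look at the drawing first. N8 of the azide carries a para-methoxyphenyl group. N1 is the terminal nitrogen of the azide, and N6 is the central one. On the alkene, C7 bears two cyano groups and C2 is a bare methylene end.

I write the step down: `COc1ccc([N:8]=[N+:6]=[N-:1])cc1.N#C[C:7](C#N)=[CH2:2]>>COc1ccc([N:8]2[N:6]=[N:1][CH2:2][C:7]2(C#N)C#N)cc1`.

The step drawn here, read from left to right, is a 1,3-dipolar cycloaddition of an azide to an alkene.

I commit to the bookkeeping. N8-C7 and N1-C2 are the two new bonds. C7-C2 drops to a single bond. N8-N6 drops to a single bond. The product ring holds five atoms: N8, N6, N1, C2 and C7.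

Now the expectations from the structures. The forecaster reasoned that the para-methoxyphenyl group pushed electron density into the azide. It mistook N1 for the nucleophilic end of the dipole, which in an azide is the substituted nitrogen, N8. It argued that the two cyano groups on C7 made C2 the electrophilic site. A pair that polarized should climb less than an unactivated alkene would.

For the energy of the whole step, the forecaster reasoned that turning pi bonds into sigma bonds would release plenty of energy. It expected lost conjugation of the cyano groups at C7 to trim that release. A quaternary carbon in the new ring should trim it further. The forecaster expected a clear net release all the same.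

So how high is the climb? Here the level is ωB97M-V/def2-TZVP//B3LYP-D3(BJ)/def2-SVP in the gas phase, energies are told in electronic energy and a barrier is measured from the separated molecules, save where something else is named. The calculation gives a barrier that comes to 15.9 kcal/mol above the separated molecules, in electronic energy at ωB97M-V/def2-TZVP//B3LYP-D3(BJ)/def2-SVP in the gas phase.

The blind forecast of 13.0 kcal/mol for the barrier in electronic energy above the separated molecules at ωB97M-V/def2-TZVP//B3LYP-D3(BJ)/def2-SVP in the gas phase lies 2.9 kcal/mol under the calculated value.

I go on to the other kinds of energy, one term at a time. Zero-point energy is the first term. Including it, the saddle point stands at a barrier that comes to 16.8 kcal/mol above the separated molecules, in electronic energy with zero-point energy at ωB97M-V/def2-TZVP//B3LYP-D3(BJ)/def2-SVP in the gas phase. Going from electronic energy to electronic energy with zero-point energy at B3LYP-D3(BJ)/def2-SVP in the gas phase moves the barrier, counted from the separated molecules, by 0.9 kcal/mol: the two values count as about the same.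

Enthalpy is next, and I find a barrier that comes to 16.4 kcal/mol above the separated molecules, in enthalpy at ωB97M-V/def2-TZVP//B3LYP-D3(BJ)/def2-SVP in the gas phase. Going from electronic energy to enthalpy at B3LYP-D3(BJ)/def2-SVP in the gas phase moves the barrier, counted from the separated molecules, by 0.5 kcal/mol: the two values count as about the same.

The quantity I turn to now is the gap between the saddle point and the reactants in their standard state, and it is the quantity that enters a rate constant.

I take the harmonic treatment now, which yields a barrier that comes to 29.0 kcal/mol above the separated molecules, in free energy (harmonic, 1 atm) at ωB97M-V/def2-TZVP//B3LYP-D3(BJ)/def2-SVP in the gas phase. Going from electronic energy to free energy (harmonic, 1 atm) at B3LYP-D3(BJ)/def2-SVP in the gas phase raises the barrier, counted from the separated molecules, by 13.1 kcal/mol.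

The low modes are the next choice. With the treatment after Grimme, I arrive at a barrier that comes to 30.2 kcal/mol above the separated molecules, in free energy (low modes after Grimme, 1 atm) at ωB97M-V/def2-TZVP//B3LYP-D3(BJ)/def2-SVP in the gas phase.

The standard state is the remaining choice. The harmonic treatment then yields a barrier that comes to 27.1 kcal/mol above the separated molecules, in free energy (harmonic, 1 M) at ωB97M-V/def2-TZVP//B3LYP-D3(BJ)/def2-SVP in the gas phase. With low modes after Grimme, I arrive at a barrier that comes to 28.3 kcal/mol above the separated molecules, in free energy (low modes after Grimme, 1 M) at ωB97M-V/def2-TZVP//B3LYP-D3(BJ)/def2-SVP in the gas phase.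

Where does the step lead?

The path has a reaction energy of -13.7 kcal/mol between the minima at the two ends of the path, in electronic energy at ωB97M-V/def2-TZVP//B3LYP-D3(BJ)/def2-SVP in the gas phase.

The step shows a reaction energy of -6.6 kcal/mol between the minima at the two ends of the path, in electronic energy at B3LYP-D3(BJ)/def2-SVP in the gas phase.

The calculation also finds a reaction energy of -20.6 kcal/mol between the separate, relaxed molecules of the two sides, in electronic energy at ωB97M-V/def2-TZVP//B3LYP-D3(BJ)/def2-SVP in the gas phase.

The blind forecast of -30.0 kcal/mol for the reaction energy in electronic energy between the separate, relaxed molecules of the two sides at ωB97M-V/def2-TZVP//B3LYP-D3(BJ)/def2-SVP in the gas phase lies 9.4 kcal/mol under the calculated value.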